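Two bonds have to break in `C[C@:7]12[C@@H](C3CC3)[C@H]([N+](=O)[O-])[C@H:8]([N:4]=[N:9]1)[N:5]=[N:2]2>>C[C:7]1=[N:9][N:4]=[CH:8][C@@H]([N+](=O)[O-])[C@@H]1C1CC1.[N:5]#[N:2]`: C7-N2 and N5-C8, and no new bond has to form between atoms that start unconnected. The reactant is a single molecule whose core holds eight atoms. C7 and C8 are linked through three separate chains: N2 and N5, joined to each other by a double bond; N9 and N4, likewise joined by a double bond; and two adjacent saturated carbons. Any two of these chains make up a ring of six atoms. C7 carries a methyl group and has no hydrogen, while C8 carries one hydrogen. The chain carbon bonded to C7 carries a cyclopropyl group, and the chain carbon bonded to C8 carries a nitro group; each of these two carbons also has one hydrogen. The nitro group is drawn with a positive nitrogen and a negative oxygen, and the molecule as a whole is neutral. N2 and N5 leave the core as dinitrogen, in which N2-N5 rises to a triple bond. What remains is a single ring of six atoms. In that ring C7-N9 and C8-N4 each rise to a double bond, N4-N9 drops to a single bond, and C7 and C8 each now bear three neighbours.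

Of this reaction's class 30 reactions are computed by us and summarised on a card (the numbers of one class's reactions, counted together); each is, as drawn, a retro-Diels-Alder loss of dinitrogen from the bridged adduct of an azine and an alkene or allene; these reactions all start from the adduct of 3-methyl-1,2,4,5-tetrazine and an (E)-1,2-disubstituted alkene. Electronic energies throughout, at ωB97M-V/def2-TZVP//B3LYP-D3(BJ)/def2-SVP in the gas phase; barriers are measured from the minimum at the reactant end of the path. On the card the middle eight tenths of the barriers run from 11.4 kcal/mol to 13.0 kcal/mol, around a median of 12.0 kcal/mol. The card's test on itself: each member is left out in turn and given the median of the others; the mean absolute error is 0.6 kcal/mol, and 100% of the estimates lie within two kcal/mol. This reaction's own estimate, made without it, is 12.1 kcal/mol. 11.9 kcal/mol is the barrier from this reaction's own calculation. That lies inside the span of the card's middle eight tenths. The estimate stands 0.2 kcal/mol too high, which is smaller than the 0.6 kcal/mol that the card errs by on the mean. For the two breaking bonds the card keeps two counts: one of the shorter and one of the longer in each reaction; at the saddle point, the shorter breaking bond (N5-C8 here) measures 1.77 Å to 1.81 Å in eight of ten of the card's reactions, 1.79 Å by the card's estimate and 1.80 Å in the calculation; the longer breaking bond (C7-N2 here) measures 1.81 Å to 1.85 Å in eight of ten of the card's reactions, 1.83 Å by the card's estimate and 1.81 Å in the calculation.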